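`[H]/[N:2]=[C:8](\C)N.C[NH:6][CH:7](N)[CH3:5]`

The bonds to be made and broken, among the named atoms C8, C5, N2, H6, C7 and N6, are those of `[H]/[N:2]=[C:8](\C)N.C[NH:6][CH:7](N)[CH3:5]>>C/[N:6]=[CH:7]\N.C[C:8](N)([NH2:2])[CH3:5]`. Its class: steps of two public data sets, computed anew, in which bonds between the same elements form, break and change their order in the same pattern. Two bonds have to form, C8-C5 and N2-H6, and two have to break, C5-C7 and H6-N6. In the same step C7-N6 rises to a double bond and C8-N2 drops to a single bond. One reactant is an amidine, `[H]/[N:2]=[C:8](\C)N`: C8 bears a methyl group and an amino group and is double-bonded to N2, and N2 carries one hydrogen. The other reactant, `C[NH:6][CH:7]([CH3:5])N`, is a diamine of ethane whose two nitrogens stand on the same carbon, C7, and one of those nitrogens, N6, carries a methyl group. As drawn, C7 bears one hydrogen, an amino group, N6 and the methyl carbon C5, while N6 bears H6 beside its methyl group. Neither reactant has a ring or a formal charge. The carbon C5 is thus a methyl carbon that changes partner, from C7 to C8, and H6 passes from one nitrogen to the other, from N6 to N2. At the saddle point the reacting atoms form a ring of six atoms, running C8, C5, C7, N6, H6, N2. Two new molecules result. In `C/[N:6]=[CH:7]\N`, a second amidine, N6 bears its methyl group and is double-bonded to C7, which now bears one hydrogen and the amino group. In `C[C:8]([CH3:5])(N)[NH2:2]`, C8 now bears two methyl groups and two amino groups, one of them built on N2.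

Electronic energies in the gas phase, barriers from the separated molecules; both levels on geometries from B3LYP-D3(BJ)/def2-SVP. Between M06-2X/def2-TZVP and ωB97M-V/def2-TZVP this step's barrier moves by +0.8 kcal/mol: from 68.7 kcal/mol to 69.5 kcal/mol. For that change the class's median is +1.9 kcal/mol over 88 steps computed alike; eight of ten lie between +0.4 kcal/mol and +2.6 kcal/mol; this step lies inside that span. What to allow for on a next step of this class computed alike: 1.5 kcal/mol around the barrier at M06-2X/def2-TZVP with the class's median added, as in eight of ten or more of these steps. For this step the sum is 70.6 kcal/mol and the barrier at ωB97M-V/def2-TZVP 69.5 kcal/mol: 1.1 kcal/mol apart, within the allowance; taken as it is, the barrier at M06-2X/def2-TZVP misses that at ωB97M-V/def2-TZVP by 0.8 kcal/mol; this step is itself among the 88 steps counted.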